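`CC(C)(C)O[C:1](/[CH:4]=[CH:8]\[CH:9]=[CH2:7])=[CH2:2]`

What has to happen to the bonds before any energy is worth quoting? One new bond is needed: C7-C2 forms, joining the two methylene ends of the open chain `CC(C)(C)O[C:1](/[CH:4]=[CH:8]\[CH:9]=[CH2:7])=[CH2:2]`. Nothing is cut outright. Around that new link the three drawn double bonds move along. C7-C9 drops to a single bond, C8-C4 drops to a single bond, and C1-C2 drops to a single bond. In exchange C9-C8 rises to a double bond and C4-C1 rises to a double bond. The tert-butoxy group stays on C1 from start to finish, and its bond to oxygen is drawn the same on both sides. The open chain is now a ring. The drawn product `CC(C)(C)O[C:1]1=[CH:4][CH:8]=[CH:9][CH2:7][CH2:2]1` holds a six-membered ring with two double bonds.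

So much the drawings tell. They are silent on the height of the saddle point. How high is it, and what must be fixed before a height means anything at all? A number for a barrier is empty until its convention is named. Here, barriers are counted from the reactant at its lowest located minimum; unless something else is named they are given in electronic energy, in the gas phase, at ωB97M-V/def2-TZVP//B3LYP-D3(BJ)/def2-SVP. Under that convention the ring closure has a barrier of 29.0 kcal/mol in electronic energy above the reactant at its lowest located minimum at ωB97M-V/def2-TZVP//B3LYP-D3(BJ)/def2-SVP in the gas phase.

Is that the only answer this one saddle point can return? The geometries can be kept as they are and the energy evaluated anew by other methods. Side by side, the barrier in electronic energy above the reactant at its lowest located minimum in the gas phase, always with the saddle point and the minima on both sides as optimised at B3LYP-D3(BJ)/def2-SVP, comes to 27.3 kcal/mol at B3LYP-D3(BJ)/def2-SVP, 28.5 kcal/mol at M06-2X/6-311+G(d,p), 29.0 kcal/mol at ωB97X-D/6-311+G(d,p), 29.5 kcal/mol at ωB97X-D/def2-TZVP and 29.0 kcal/mol at ωB97M-V/def2-TZVP.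

How does each of these stand against the method that produced the geometries? For the first alternative, going from B3LYP-D3(BJ)/def2-SVP to M06-2X/6-311+G(d,p)//B3LYP-D3(BJ)/def2-SVP, in electronic energy in the gas phase, raises the barrier, counted from the reactant at its lowest located minimum, by 1.2 kcal/mol. For the next, going from B3LYP-D3(BJ)/def2-SVP to ωB97X-D/6-311+G(d,p)//B3LYP-D3(BJ)/def2-SVP, in electronic energy in the gas phase, raises the barrier, counted from the reactant at its lowest located minimum, by 1.7 kcal/mol. With the other basis on that same functional, going from B3LYP-D3(BJ)/def2-SVP to ωB97X-D/def2-TZVP//B3LYP-D3(BJ)/def2-SVP, in electronic energy in the gas phase, raises the barrier, counted from the reactant at its lowest located minimum, by 2.2 kcal/mol.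

One question is left: what does a surrounding medium do to the same climb? Two continuum descriptions of toluene were tried. In one, going from the gas phase to a conductor-like polarizable continuum model of toluene at B3LYP-D3(BJ)/def2-SVP, in electronic energy, moves the barrier, counted from the reactant at its lowest located minimum, by 0.0 kcal/mol, which counts as about the same. In the other, going from the gas phase to the SMD (solvation model based on density) continuum model of toluene at B3LYP-D3(BJ)/def2-SVP, in electronic energy, moves the barrier, counted from the reactant at its lowest located minimum, by 0.5 kcal/mol, which counts as about the same. What of acetonitrile? With the first kind of model, going from the gas phase to a conductor-like polarizable continuum model of acetonitrile at B3LYP-D3(BJ)/def2-SVP, in electronic energy, moves the barrier, counted from the reactant at its lowest located minimum, by 0.1 kcal/mol, which counts as about the same. With the second, going from the gas phase to the SMD (solvation model based on density) continuum model of acetonitrile at B3LYP-D3(BJ)/def2-SVP, in electronic energy, moves the barrier, counted from the reactant at its lowest located minimum, by 0.4 kcal/mol, which counts as about the same.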